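`CO[C:6]1=[C:8](C(C)(C)C)[CH2:9][O:2][C:3](=O)[CH2:1]1`

The question is what happens to the barrier for loss of carbon dioxide from a six-membered lactone ring when the group on C8 is changed from tert-butyl to propyl.

In `CO[C:6]1=[C:8](C(C)(C)C)[CH2:9][O:2][C:3](=O)[CH2:1]1` the ring runs C1, C3, O2, C9, C8, C6. C6 carries a methoxy group, C8 carries the tert-butyl group, and the ring double bond joins C6 and C8. `CCC[C:8]1=[C:6](OC)[CH2:1][C:3](=O)[O:2][CH2:9]1` has a propyl group on C8 and differs in nothing else. The step breaks C1-C3 and C9-O2. C1-C6, C8-C9 and C3-O2 rise to a double bond, and C6-C8 drops to a single bond. Carbon dioxide departs, and the tert-butyl member ends as `[CH2:1]=[C:6](OC)[C:8](=[CH2:9])C(C)(C)C`, the propyl member as `[CH2:9]=[C:8](CCC)[C:6](=[CH2:1])OC`. The varied group stands on C8, an atom shared by two of these changing bonds.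

The forecaster reasoned that a tert-butyl group on C8 would be pressed against the methoxy oxygen and against C9 in the reactant. It expected a propyl chain to rotate away from these neighbours, while a tert-butyl group could not. The forecaster pictured the ring loosening on the way to the transition state, and it thought that this would release that pressure. The forecaster concluded that the tert-butyl member would have the lower barrier, and it guessed a definite size for the gap.

What follows is electronic energy at ωB97M-V/def2-TZVP on geometries from B3LYP-D3(BJ)/def2-SVP in the gas phase wherever nothing else is named, with each barrier counted from the reactant at its lowest located minimum. Concerning the order of the two barriers, the blind forecast that the tert-butyl member would have the lower barrier holds: the barrier in electronic energy above the reactant at its lowest located minimum at ωB97M-V/def2-TZVP//B3LYP-D3(BJ)/def2-SVP in the gas phase for the propyl member, 33.6 kcal/mol, is higher than that for the tert-butyl member, 32.4 kcal/mol. The blind forecast of 1.5 kcal/mol for the gap by which the tert-butyl member would lie below the other, both barriers taken in electronic energy above the reactant at its lowest located minimum at ωB97M-V/def2-TZVP//B3LYP-D3(BJ)/def2-SVP in the gas phase, came out 0.3 kcal/mol too large, which counts as a hit. In the calculation, the barrier in electronic energy above the reactant at its lowest located minimum at ωB97M-V/def2-TZVP//B3LYP-D3(BJ)/def2-SVP in the gas phase of the tert-butyl member lies 1.2 kcal/mol below that of the propyl member.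

How do the two transition states look, bond by bond? C9 is bound to C8. The next bond to ask about is C9-O2, and then C1-C3 at the other end of the ring. The bond orders are of Wiberg's kind, in the IAO basis, at B3LYP-D3(BJ)/def2-SVP. The two members are about the same in the C1-C3 distance, the C9-O2 distance, the share of its change in bond order that C1-C3 has made and the share of its change in bond order that C9-O2 has made, all at the transition state. Between these two bonds, C9-O2 is further along than C1-C3 at the transition state of the tert-butyl member, and at the transition state of the propyl member, C9-O2 is further along than C1-C3. On its place along the path, the transition state is central in both members.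

The step ends with the diene and carbon dioxide apart, where the reaction energy in electronic energy between the separate, relaxed molecules of the two sides at ωB97M-V/def2-TZVP//B3LYP-D3(BJ)/def2-SVP in the gas phase for the tert-butyl member, -2.1 kcal/mol, is lower than that for the propyl member, -0.8 kcal/mol. Finally, on the pair of barriers once more, the barrier in electronic energy above the reactant at its lowest located minimum at B3LYP-D3(BJ)/def2-SVP in the gas phase for the propyl member, 29.4 kcal/mol, is higher than that for the tert-butyl member, 28.2 kcal/mol.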